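A: As drawn, both reactants are six-membered lactones that differ in one group. The 3-nitrophenyl member, `O=[C:9]1[CH2:6][CH:4]=[CH:7][C@@H:5](c2cccc([N+](=O)[O-])c2)[O:3]1`, carries that aryl ring on C5, and the cyclopentyl member, `O=C1CC=C[C@H](C2CCCC2)O1`, carries the saturated ring on the same carbon.

B: What else is bonded to C5, and which bonds break?

A: C5 also holds O3 and C7. C5-O3 breaks and C6-C9 breaks, so carbon dioxide leaves and a diene across C5, C7, C4 and C6 remains. The varied group therefore stands directly on an atom that loses a bond. The nitro group stands further off, meta on the aryl ring.

B: What would one expect from the structures alone?

A: The forecaster reasoned that an aryl ring on C5 would overlap with the forming pi system and stabilize the transition state. It expected the conjugated product to pull that transition state down as well. It thought that a cyclopentyl group would do essentially nothing for the emerging unsaturated center. The forecaster expected the meta nitro group to trim the aryl advantage without reversing it. The forecaster expected the 3-nitrophenyl member to have the lower barrier by a gap it put a figure on. Barriers are counted from the reactant at its lowest located minimum; unless something else is named they are given in electronic energy, in the gas phase, at ωB97M-V/def2-TZVP//B3LYP-D3(BJ)/def2-SVP. The blind forecast that the 3-nitrophenyl member would have the lower barrier holds: the barrier in electronic energy above the reactant at its lowest located minimum at ωB97M-V/def2-TZVP//B3LYP-D3(BJ)/def2-SVP in the gas phase for the 3-nitrophenyl member, 39.9 kcal/mol, is lower than that for the cyclopentyl member, 42.5 kcal/mol.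

B: And the size of the gap?

A: The blind forecast of 2.0 kcal/mol for the gap by which the 3-nitrophenyl member would lie below the other, both barriers taken in electronic energy above the reactant at its lowest located minimum at ωB97M-V/def2-TZVP//B3LYP-D3(BJ)/def2-SVP in the gas phase, came out 0.6 kcal/mol too small, which counts as a hit. In the calculation, the barrier in electronic energy above the reactant at its lowest located minimum at ωB97M-V/def2-TZVP//B3LYP-D3(BJ)/def2-SVP in the gas phase of the 3-nitrophenyl member lies 2.6 kcal/mol below that of the cyclopentyl member.

B: Now the transition states. The change sits on C5. The bonds to ask about are C5-O3 and then C6-C9.

A: By bond order is meant the Wiberg bond order in the IAO basis, by charge the IAO charge, at B3LYP-D3(BJ)/def2-SVP. At the transition state of the 3-nitrophenyl member, C6-C9 is less advanced than C5-O3, and at the transition state of the cyclopentyl member, C5-O3 is further along than C6-C9.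

B: Where on the path does each transition state stand?

A: The transition state is central in both members. The two members are about the same in the mean share of their change in bond order that the two breaking bonds have made, the charge on C6, the charge on O3, the charge on C9 and the synchronicity, all at the transition state.

B: What about the carbon that carries the group?

A: The charge on C5 at the transition state of the 3-nitrophenyl member, 0.04 e, is more negative than that at the transition state of the cyclopentyl member, 0.07 e.

B: Where does the step end for each member?

A: The reaction energy in electronic energy between the separate, relaxed molecules of the two sides at ωB97M-V/def2-TZVP//B3LYP-D3(BJ)/def2-SVP in the gas phase for the 3-nitrophenyl member, -1.8 kcal/mol, is lower than that for the cyclopentyl member, 3.7 kcal/mol.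

B: And the barriers from the method that supplied the geometries?

A: The barrier in electronic energy above the reactant at its lowest located minimum at B3LYP-D3(BJ)/def2-SVP in the gas phase for the 3-nitrophenyl member, 33.0 kcal/mol, is lower than that for the cyclopentyl member, 36.9 kcal/mol.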